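Let us begin at the reactant end of the path, with two separate molecules on the board in front of you. The reaction as drawn runs like this: `C[CH:9]=[N+:8]=[N-:7].CS(=O)(=O)[C:2](C)=[CH2:1]>>CS(=O)(=O)[C@@:2]1(C)[C@H:9](C)[N:8]=[N:7][CH2:1]1`. As drawn, from left to right, this step is a 1,3-dipolar cycloaddition of a diazo compound to an alkene.

Take the left-hand molecule. C9 carries a methyl group and one hydrogen and stands in a double bond to N8, and N8 stands in a double bond to N7. N8 bears the formal plus charge, N7 the formal minus charge. Now the right-hand molecule. C2 carries a methyl group and the methylsulfonyl group, and a double bond joins it to C1, the methylene end.

Compare these with the right side of the arrow. The product holds a five-membered ring. Read round that ring and you meet C2, C9, N8, N7 and C1. Two bonds form, C9-C2 and N7-C1. You can also read off that C9-N8 drops to a single bond and that C2-C1 drops to a single bond. Each of C2 and C9 keeps its methyl group, and C2 keeps the methylsulfonyl group as well.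

Two conventions now, and you need both for everything that comes next. The level is B3LYP-D3(BJ)/def2-SVP in the gas phase, the energies are given in electronic energy and a barrier is counted from the complex of the two partners, unless something else is named. The bond orders are of Wiberg's kind, in the IAO basis.

Keep your eye on the two pairs of atoms that have to join, C9 with C2 and N7 with C1. Once 25% of the stretch of the path in which the bonds change lies behind, the electronic energy at B3LYP-D3(BJ)/def2-SVP in the gas phase has come to 9.1 kcal/mol above the complex of the two partners; C9-C2 measures 2.52 Å (bond order 0.15), N7-C1 measures 2.36 Å (0.18).

Where does the transition state lie? The transition state lies at 44% of the stretch of the path in which the bonds change. How high does it stand? The calculation gives a barrier of 12.1 kcal/mol at B3LYP-D3(BJ)/def2-SVP in the gas phase, in electronic energy, above the complex of the two partners. Beside that barrier stands a barrier of 13.5 kcal/mol at ωB97M-V/def2-TZVP//B3LYP-D3(BJ)/def2-SVP in the gas phase, in electronic energy, above the complex of the two partners.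

How far have the bond changes come there? Judged by how far the bond changes have come at the transition state, 34% on average (under 40% early, over 60% late), the transition state is early; the per cent of the stretch says where it lies on the way, which is another measure. Which of the two new bonds, C9-C2 or N7-C1, has come further at that point? At the transition state, N7-C1 and C9-C2 are about equally far along. And along the path, do C9-C2 and N7-C1 change together, or one after the other? Along the path N7-C1 and C9-C2 change together. Bond by bond, C9-C2 has made half of its change by 56% of the stretch of the path in which the bonds change, and N7-C1 has made half of its change by 55% of that stretch. The path has a single stage.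

Now look on along the path at the same two pairs, C9 with C2 and N7 with C1. Once 76% of the stretch of the path in which the bonds change lies behind, the electronic energy at B3LYP-D3(BJ)/def2-SVP in the gas phase has come to 0.9 kcal/mol below the complex of the two partners; C9-C2 measures 1.93 Å (bond order 0.73), N7-C1 measures 1.81 Å (0.76).

At 76% of that stretch the path is not yet at its end: the energy there lies 26.4 kcal/mol above the minimum at the product end of the path. The step comes out with a -27.3 kcal/mol reaction energy at B3LYP-D3(BJ)/def2-SVP in the gas phase, in electronic energy, between the minima at the two ends of the path. On the same geometries the more reliable ωB97M-V/def2-TZVP gives this step a reaction energy of -35.6 kcal/mol.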